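Exam question: for the step `CC(C)C[C:3]1=[CH:5][CH2:1][N:7]=[N:6][C@H:8]1C>>CC(C)C/[C:3]([CH:5]=[CH2:1])=[CH:8]\C.[N:7]#[N:6]`, how high is the barrier at each level of theory applied to it, and how far does each level stand from the level of the geometry?

Start with the reactant, `CC(C)C[C:3]1=[CH:5][CH2:1][N:7]=[N:6][C@H:8]1C`. Its ring is six-membered and runs C3, C5, C1, N7, N6, C8 and back to C3. C3 carries the isobutyl group and is doubly bonded to C5. C1 is a methylene carbon bonded to N7. C8 carries a methyl group and one hydrogen, is bonded to N6, and is the stereocentre of the ring. N6 and N7 are joined by a double bond.

On the right-hand side stand `[CH2:1]=[CH:5]/[C:3](=[CH:8]/C)CC(C)C` and `[N:7]#[N:6]`. Both nitrogen atoms have left the carbon chain, so two bonds break: C1-N7 and C8-N6. N6-N7 ends as the triple bond of the small product. C1-C5 rises to a double bond, C3-C8 rises to a double bond, and C5-C3 drops to a single bond. In the open-chain product, C3 still holds the isobutyl group and now also holds a vinyl group made of C5 and C1, while C8 keeps its methyl group.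

The step drawn here, read from left to right, is a retro-Diels-Alder loss of dinitrogen from a 3,6-dihydropyridazine to a diene.

The saddle point and the minima on both sides were optimised at B3LYP-D3(BJ)/def2-SVP, and each other level is a single point on those structures. What barrier does each level give? What reaction energy does each level give? And how large is each shift against the level of the geometry?

For the energies that now enter, energies are given in electronic energy at B3LYP-D3(BJ)/def2-SVP in the gas phase, unless something else is named, and a barrier is counted from the reactant at its lowest located minimum. The calculation begins with a barrier in electronic energy above the reactant at its lowest located minimum at B3LYP-D3(BJ)/def2-SVP in the gas phase that comes to 9.1 kcal/mol. Next in line stands a barrier in electronic energy above the reactant at its lowest located minimum at B3LYP/def2-SVP//B3LYP-D3(BJ)/def2-SVP in the gas phase that comes to 9.7 kcal/mol. The step then has a barrier in electronic energy above the reactant at its lowest located minimum at B3LYP-D3(BJ)/def2-TZVP//B3LYP-D3(BJ)/def2-SVP in the gas phase that comes to 7.9 kcal/mol. The remaining single point yields a barrier in electronic energy above the reactant at its lowest located minimum at M06-2X/6-31G(d)//B3LYP-D3(BJ)/def2-SVP in the gas phase that comes to 11.8 kcal/mol.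

Now the reaction energies, in the same order of levels. Going from the reactant to the two products, the calculation has a reaction energy in electronic energy between the separate, relaxed molecules of the two sides at B3LYP-D3(BJ)/def2-SVP in the gas phase that comes to -31.1 kcal/mol. Beside it stands a reaction energy in electronic energy between the separate, relaxed molecules of the two sides at B3LYP/def2-SVP//B3LYP-D3(BJ)/def2-SVP in the gas phase that comes to -35.1 kcal/mol. The next entry is a reaction energy in electronic energy between the separate, relaxed molecules of the two sides at B3LYP-D3(BJ)/def2-TZVP//B3LYP-D3(BJ)/def2-SVP in the gas phase that comes to -37.2 kcal/mol. The series closes with a reaction energy in electronic energy between the separate, relaxed molecules of the two sides at M06-2X/6-31G(d)//B3LYP-D3(BJ)/def2-SVP in the gas phase that comes to -31.0 kcal/mol.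

That leaves the shifts of the barrier, taken level by level against the geometry's own level. In electronic energy in the gas phase, the change from B3LYP-D3(BJ)/def2-SVP to B3LYP/def2-SVP//B3LYP-D3(BJ)/def2-SVP moves the barrier, counted from the reactant at its lowest located minimum, by 0.6 kcal/mol, which counts as about the same. Then, in electronic energy in the gas phase, the change from B3LYP-D3(BJ)/def2-SVP to B3LYP-D3(BJ)/def2-TZVP//B3LYP-D3(BJ)/def2-SVP lowers the barrier, counted from the reactant at its lowest located minimum, by 1.2 kcal/mol. Finally, in electronic energy in the gas phase, the change from B3LYP-D3(BJ)/def2-SVP to M06-2X/6-31G(d)//B3LYP-D3(BJ)/def2-SVP raises the barrier, counted from the reactant at its lowest located minimum, by 2.7 kcal/mol.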